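At the reactant end of the path every bond still stands as drawn. I have two molecules in front of me. One is `c1coc([C:9]#[C:1][CH2:5][B:8]2OCCO2)c1`: a furan ring on C9, the triple bond C9-C1, then the methylene carbon C5, and on C5 the boron B8, which sits in a ring with two oxygens. The other is `FC(F)(F)[CH:4]=[O:6]`: an aldehyde whose carbon C4, double-bonded to O6, carries a trifluoromethyl group and one hydrogen. The reaction as drawn is `c1coc([C:9]#[C:1][CH2:5][B:8]2OCCO2)c1.FC(F)(F)[CH:4]=[O:6]>>FC(F)(F)[C@H:4]([C:9](c1ccco1)=[C:1]=[CH2:5])[O:6][B:8]1OCCO1`. The step drawn here, read from left to right, is a propargylboration of an aldehyde, in which the far end of the triple bond takes the carbonyl carbon over a ring of six.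

Reading the two sides against each other, two bonds form, C9-C4 and B8-O6, and one breaks, C5-B8. The boron ends up on O6, a new carbon-carbon link joins C9 to C4, and the chain C9, C1, C5 ends up held by two double bonds, with C5 as a methylene end. C4 is now a single-bonded carbon carrying hydrogen, the trifluoromethyl group, O6 and C9. The furan ring and the boron's ring with its two oxygens come through as drawn. Those are the changes I want to follow.

The setting, unless another is named: electronic energy, B3LYP-D3(BJ)/def2-SVP, the gas phase, with a barrier measured from the complex of the two partners. As for the bonds, the charges are IAO charges and the bond orders are of Wiberg's kind, in the IAO basis. The atoms to watch are B8 and O6, with C9, C4 and C5 beside them. In the calculation, at 24% of the stretch of the path in which the bonds change, the electronic energy at B3LYP-D3(BJ)/def2-SVP in the gas phase is 12.2 kcal/mol above the complex of the two partners, with C9-C4 at 2.55 Å (bond order 0.09), B8-O6 at 1.93 Å (0.31), C5-B8 at 1.63 Å (0.85).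

How high is the climb? The calculation gives a barrier of 14.8 kcal/mol at B3LYP-D3(BJ)/def2-SVP in the gas phase, in electronic energy, above the complex of the two partners. Beside it stands a barrier of 17.3 kcal/mol at ωB97M-V/def2-TZVP//B3LYP-D3(BJ)/def2-SVP in the gas phase, in electronic energy, above the complex of the two partners.

Where does the transition state lie? 46% of the stretch of the path in which the bonds change lies before the transition state. Judged by how far the bond changes have come at the transition state, 34% on average (under 40% early, over 60% late), the transition state is early; the per cent of the stretch says where it lies on the way, which is another measure.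

At the top, which has come further, B8-O6 or C5-B8? B8-O6 is further along than C5-B8 at the transition state. And how does C9-C4 stand against B8-O6? At the transition state, C9-C4 is less advanced than B8-O6.

Do B8-O6 and C5-B8 change together or one after the other? Along the path B8-O6 changes before C5-B8. In numbers, B8-O6 is half changed at 41% of the stretch of the path in which the bonds change, and C5-B8 is half changed at 64% of that stretch. The path has a single stage.

The bond to read next is C9-C4, with C5-B8 beside it. On the computed path, at 74% of the stretch of the path in which the bonds change, the electronic energy at B3LYP-D3(BJ)/def2-SVP in the gas phase is 1.8 kcal/mol above the complex of the two partners, with C9-C4 at 1.75 Å (bond order 0.75), B8-O6 at 1.43 Å (0.94), C5-B8 at 2.02 Å (0.30). From the point at 74% of that stretch the energy has 36.9 kcal/mol yet to fall to the minimum at the product end of the path. The step as a whole has a -35.1 kcal/mol reaction energy at B3LYP-D3(BJ)/def2-SVP in the gas phase, in electronic energy, between the minima at the two ends of the path.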